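Before you reach for any theory, look at what is drawn. The first molecule is `[CH2:5]=[N+:9]=[N-:3]`: a chain of three atoms with a methylene end, C5, bonded to N9, and N9 bonded to the terminal nitrogen, N3. N9 carries a formal plus charge and N3 a formal minus charge. The second molecule is `C[C:8]#[C:1]c1ccccc1`. Its triple bond joins C1, which bears a phenyl group, to C8, which bears a methyl group. Neither carbon of the triple bond carries a hydrogen, and the two ends of that bond bear different groups.

What does that mean for the reaction? Each end of the chain must bond to one end of the triple bond, and you can pair them in two ways. Path 1 is `[CH2:5]=[N+:9]=[N-:3].C[C:8]#[C:1]c1ccccc1>>C[C:8]1=[C:1](c2ccccc2)[N:3]=[N:9][CH2:5]1`: C5-C8 forms and N3-C1 forms. Path 2 is `[CH2:5]=[N+:9]=[N-:3].C[C:8]#[C:1]c1ccccc1>>C[C:8]1=[C:1](c2ccccc2)[CH2:5][N:9]=[N:3]1`: C5-C1 forms and N3-C8 forms. In each product a ring of five atoms has closed, C1-C8 drops from a triple to a double bond, and C5-N9 drops to a single bond. Now read the two rings. In `C[C:8]1=[C:1](c2ccccc2)[N:3]=[N:9][CH2:5]1`, C1 is bonded to N3, so the phenyl-bearing carbon sits beside nitrogen. In `C[C:8]1=[C:1](c2ccccc2)[CH2:5][N:9]=[N:3]1`, C1 is bonded to C5, so the phenyl-bearing carbon sits beside the methylene carbon and the methyl-bearing carbon sits beside nitrogen.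

Which pairing would you expect from the structures alone? The forecaster reasoned that C5 would be the nucleophilic end of the chain. It reasoned, mistakenly, that bonding at C8 would leave a developing electron deficiency on C1, where the phenyl ring could delocalize it; a nucleophile bonding at C8 would instead push electron density onto C1. From the same mistaken premise, the forecaster argued that path 2 would put that deficiency on C8, where only the methyl group could help. The forecaster expected that path 1 would have the lower barrier.

What follows is electronic energy at ωB97M-V/def2-TZVP on geometries from B3LYP-D3(BJ)/def2-SVP in the gas phase, with each barrier counted from the separated molecules, wherever nothing else is named. On the two barriers, the blind forecast that path 1 would have the lower barrier does not hold: the barrier in electronic energy above the separated molecules at ωB97M-V/def2-TZVP//B3LYP-D3(BJ)/def2-SVP in the gas phase on path 1, 19.5 kcal/mol, and that on path 2, 19.1 kcal/mol, are about the same.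

How wide is the gap? The barrier in electronic energy above the separated molecules at ωB97M-V/def2-TZVP//B3LYP-D3(BJ)/def2-SVP in the gas phase of path 2 and that of path 1 lie 0.4 kcal/mol apart, which counts as about the same. Path 2 and path 1 lie too close to name a winner.

So what do the two saddle points look like? On both paths the reacting atoms form a ring of five atoms at the transition state. You need one convention for what comes next: by bond order is meant the Wiberg bond order in the IAO basis, by charge the IAO charge, at B3LYP-D3(BJ)/def2-SVP. How far along is each path at that point? The transition state is early in both paths.

Set the two structures side by side and begin with what they share: the two paths are about the same in the mean share of their change in bond order that the two forming bonds have made and the charge on C5, all at the transition state. Where do they differ? Take the balance between the two forming bonds. The synchronicity at the transition state of path 1, 0.72, is smaller than that at the transition state of path 2, 0.89. Then turn to the terminal nitrogen, the atom that meets C1 on path 1 and C8 on path 2. The charge on N3 at the transition state of path 2, -0.11 e, is more negative than that at the transition state of path 1, -0.08 e.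

Now the products of the two paths: the reaction energy in electronic energy between the separate, relaxed molecules of the two sides at ωB97M-V/def2-TZVP//B3LYP-D3(BJ)/def2-SVP in the gas phase on path 1, -55.1 kcal/mol, and that on path 2, -55.6 kcal/mol, are about the same.

And at the geometry's own level? The barrier in electronic energy above the separated molecules at B3LYP-D3(BJ)/def2-SVP in the gas phase on path 1, 16.0 kcal/mol, and that on path 2, 16.3 kcal/mol, are about the same.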